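`CCOC(=O)C[C:7]#[CH:4].C[BH:3]C`

C4-B3 and C7-H3 are the bonds to make, and B3-H3 is the bond to break, in `CCOC(=O)C[C:7]#[CH:4].C[BH:3]C>>CCOC(=O)C/[CH:7]=[CH:4]/[B:3](C)C`. As drawn, from left to right, this step is a hydroboration of an alkyne by a free monomeric borane, boron and hydrogen adding to one side over four centres.

What are the two molecules on the left? The alkyne is an ethyl ester. Its carbonyl carbon bears the ethoxy group and a methylene carbon, and that methylene carbon is joined to C7. C7 is triple-bonded to C4, and C4 carries one hydrogen at the end of the chain. The borane has a single boron atom, B3, which bears two methyl groups and the hydrogen H3.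

What stands on the right, and which carbon takes which partner? The right side is one molecule, an ethyl ester with a boron atom at the end of its chain. B3 is bonded to the terminal carbon C4, and H3 passes from B3 to the internal carbon C7.

What sits at the reacting atoms in the product? C4 bears B3 and its own hydrogen, and C7 bears the former H3 and the methylene carbon. C4-C7, a triple bond in the alkyne, is drawn as a double bond in the product, with B3 and the methylene carbon on opposite sides of it. B3 bears C4 and the two methyl groups, three carbons in all.

The energies are electronic, in the gas phase; by reaction energy is meant the difference between the separate, relaxed molecules of the two sides; the geometries come from B3LYP-D3(BJ)/def2-SVP and stay the same at both levels.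

At B3LYP-D3(BJ)/def2-SVP this step's reaction energy is -56.1 kcal/mol; at B3LYP-D3(BJ)/def2-TZVP it is -51.9 kcal/mol, a shift of +4.2 kcal/mol.

Over 104 counted steps of this class, the shift has its median at +4.4 kcal/mol; +4.0 kcal/mol to +5.3 kcal/mol holds eight of ten; among those counted, this step lies inside that span.

With a further step of this class in hand, the estimate of the reaction energy at B3LYP-D3(BJ)/def2-TZVP is the value at B3LYP-D3(BJ)/def2-SVP plus 4.4 kcal/mol, give or take 0.9 kcal/mol (how far the span above reaches from its median); it is the shift's spread that the margin measures: how near either level comes to the true value is another matter.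

Applied to this step, the rule turns -56.1 kcal/mol into -51.7 kcal/mol (plus 4.4 kcal/mol); at B3LYP-D3(BJ)/def2-TZVP the calculation gives -51.9 kcal/mol; the difference, 0.2 kcal/mol, is inside the margin.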